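Look at what sits around the reacting atoms in `Cc1cc[c:5]([O:2]/[CH:6]=[N:7]/c2ccccc2)cc1>>Cc1cc[c:5]([N:7](c2ccccc2)[CH:6]=[O:2])cc1`. As drawn, from left to right, this step is a Chapman rearrangement. What does the reactant carry? C5 belongs to a benzene ring, and that ring has a methyl group para to C5. C5 holds O2, and O2 holds C6, so an oxygen links the ring to a carbon of the chain. C6 bears one hydrogen, and a double bond joins it to N7. And N7? It carries a phenyl group with no substituent on its ring. The chain through the middle of the molecule therefore runs C5, O2, C6, N7, with a benzene ring at each end. Neither O2 nor N7 bears a hydrogen.

Which bonds must change? One bond forms and one breaks: C5-N7 forms, and C5-O2 breaks. The methyl-bearing ring thus leaves oxygen for nitrogen, and it stays whole as it does so. Two further bonds keep their atoms and change in order: O2-C6 rises to a double bond, and C6-N7 drops to a single bond. The hydrogen on C6 stays in place, and the methyl group and the phenyl group take part in none of these changes.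

What is new in the product? N7 now bears three carbons: C5, C6 and the phenyl ring carbon it held all along. C6 and O2 have become a formyl group on that nitrogen, which makes the product a formamide with two aryl groups on nitrogen.

On geometries from B3LYP-D3(BJ)/def2-SVP throughout: electronic energies in the gas phase, with barriers from the reactant at its lowest located minimum. This step's barrier reads 45.3 kcal/mol at B3LYP-D3(BJ)/def2-SVP and 43.4 kcal/mol at B3LYP-D3(BJ)/def2-TZVP, a move by -1.9 kcal/mol. The class's own record, 102 steps computed alike: a median move of -0.5 kcal/mol, eight of ten from -1.8 kcal/mol to +0.1 kcal/mol: this step lies under the lower end of that span. Between B3LYP-D3(BJ)/def2-SVP and B3LYP-D3(BJ)/def2-TZVP the class's median move is small, -0.5 kcal/mol: on a next step of this class computed alike it is the allowance that counts: 1.3 kcal/mol around the barrier at B3LYP-D3(BJ)/def2-SVP with the median added, as in eight of ten or more of these steps. For this step the sum did not come within the allowance: 44.8 kcal/mol, 1.4 kcal/mol from its barrier at B3LYP-D3(BJ)/def2-TZVP.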